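`O=[c:1]1[o:6][n:5][c:8](-[c:2]2ccc(-c3ccncc3)nc2)[o:9]1`

A pyridine ring is attached through its ring carbon C2 to C8 of a dioxazolone. C8 has three neighbours: C2, the ring oxygen O9 and N5, to which it is joined by a double bond. N5 has O6 as its other neighbour, and O6 is bonded to the carbonyl carbon C1. C1 bears the exocyclic oxygen and is bonded to O9, which completes the five-membered ring. In the pyridine ring attached at C8, a single carbon separates C2 from the ring nitrogen, and the carbon opposite C2 carries a second pyridine ring, attached through the carbon opposite that ring's nitrogen. No labelled atom lies in the second pyridine ring. The reaction under study is `O=[c:1]1[o:6][n:5][c:8](-[c:2]2ccc(-c3ccncc3)nc2)[o:9]1>>O=[C:1]=[O:6].c1cc(-c2cc[c:2]([N:5]=[C:8]=[O:9])cn2)ccn1`. Its products are carbon dioxide, `O=[C:1]=[O:6]`, and the isocyanate `[O:9]=[C:8]=[N:5][c:2]1ccc(-c2ccncc2)nc1`. The labels can be traced across the arrow. Of the five ring atoms, C1 and O6 end in carbon dioxide, and N5, C8 and O9 end in the isocyanate. So the ring opens at two bonds: N5-O6 breaks and C1-O9 breaks. In carbon dioxide, C1 bears the exocyclic oxygen and O6, and O6-C1 rises to a double bond. In the isocyanate, C8 stands between N5 and O9, and C8-O9 rises to a double bond. The pyridine ring is attached to N5 in that product: C2-C8 breaks and C2-N5 forms, which moves the ring from a carbon to the nitrogen next to it. All of these changes belong to the same step, which connects the dioxazolone to the two products through a single saddle point.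

Each number in a solvent rests on single points at the gas-phase geometries, in electronic energy at B3LYP-D3(BJ)/def2-SVP, and is set against the gas phase; the barrier is counted from the minimum at the reactant end of the path; up to 0.5 kcal/mol counts as about the same. The calculation gives this step a barrier of 42.2 kcal/mol in the gas phase. Acetonitrile leaves the barrier unchanged to the tenth of a kcal/mol in the conductor-like model and lowers it by 0.2 kcal/mol in SMD: both count as about the same as in the gas phase. Toluene leaves the barrier unchanged to the tenth of a kcal/mol in the conductor-like model and leaves it unchanged to the tenth of a kcal/mol in SMD: both count as about the same as in the gas phase. Acetonitrile and toluene leave the barrier about where the other does, 0.0 kcal/mol apart, both in the conductor-like model. Charges are IAO charges. The labelled atoms are C2, the ring carbon attached to C8, and C8, N5, O6, C1 and O9 of the dioxazolone ring, and at them C2-N5 forms, C2-C8 breaks, N5-O6 breaks, C1-O9 breaks, C8-O9 rises to a double bond and O6-C1 rises to a double bond. At the transition state the labelled atoms bear 0.35 e more charge, signs aside, than at the reactant end of the path. Take 100 steps computed alike whose labelled atoms bear over 0.10 e more charge, signs aside, at the transition state: acetonitrile in the conductor-like model lowers the barrier in 62 of them, leaves it about the same in 21 and raises it in 17; this step is among the 21 with about the same barrier; in SMD acetonitrile leaves this step's barrier about the same.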